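What could the forecaster see? The two structures, the bonds that change, the level, the medium and the question asked. What stayed hidden? Every number of the calculation. Here is what you both have in front of you: `N#Cc1cccc([N:5]=[N+:4]=[N-:9])c1.N#C/[CH:1]=[CH:7]/C#N>>N#Cc1cccc([N:5]2[N:4]=[N:9][C@H:7](C#N)[C@H:1]2C#N)c1`.

The step drawn here, read from left to right, is a 1,3-dipolar cycloaddition of an azide to an alkene.

Partner A is `N#Cc1cccc([N:5]=[N+:4]=[N-:9])c1`, which bears N4, N5 and N9, and partner B is `N#C/[CH:1]=[CH:7]/C#N`, which bears C1 and C7.

Read the drawing with me. N5 is the azide nitrogen on the benzene ring, N4 is the central nitrogen and N9 is the terminal one. C1 and C7 each carry a cyano group. Two new bonds form, N5-C1 and N9-C7, so a ring of five atoms closes: N5, N4, N9, C7 and C1. In the drawing N5-N4 drops to a single bond, and C1-C7 drops to a single bond.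

What should you make of this with only the structures to go on? The forecaster mistook N5 for the poorer nucleophile of the two azide ends, though in an azide the substituted nitrogen is the more nucleophilic end. From that premise it reasoned that N9 would attack the alkene carbon more readily, and it expected N9-C7 to be shorter than N5-C1 at the transition state. The forecaster thought that the two cyano groups on partner B should make the reaction easier than with an unactivated alkene. It reasoned that the azide's loss of linear conjugation would cost energy, and it judged that the barrier should carry that cost. The forecaster reasoned that a strongly exothermic step should reach its transition state before much structural change, and it concluded that the transition state would be early.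

Now to the calculation. How long are the forming bonds? At the nitrogen on the ring, the optimised structure has an N5-C1 distance of 2.03 Å at the transition state. The forecast of 2.24 Å for N5-C1 was 0.21 Å too long. At the terminal nitrogen, the same structure has an N9-C7 distance of 2.08 Å. The forecast of 2.08 Å for N9-C7 was exactly right, which counts as a hit.

Next, the bonding itself. Bond orders are Wiberg bond orders in the IAO basis and charges are IAO charges, at B3LYP-D3(BJ)/def2-SVP. The two new bonds show an N5-C1 bond order of 0.39 at the transition state and an N9-C7 bond order of 0.41. Beside them stand an N5-N4 bond order of 1.38, a C1-C7 bond order of 1.36 and an N4-N9 bond order of 2.09.

How far have the new bonds come? On average the two forming bonds stand at 42% of their change in bond order, and N9-C7 and N5-C1 are about equally far along at the transition state. Where on the path does this put the transition state? The blind forecast that the transition state would be early does not hold: the transition state is central. And the route as a whole? Along the path the bonds change in one stage, and along the path N9-C7 and N5-C1 change together.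

That leaves the energy. Unless the sentence names something else, read every energy as electronic energy at ωB97M-V/def2-TZVP on geometries from B3LYP-D3(BJ)/def2-SVP in the gas phase and every barrier as measured from the separated molecules. Across the whole step, the calculation gives a reaction energy that comes to -20.0 kcal/mol between the separate, relaxed molecules of the two sides, in electronic energy at ωB97M-V/def2-TZVP//B3LYP-D3(BJ)/def2-SVP in the gas phase. And how high is the top of the path? In the computed profile, the climb comes out as a barrier that comes to 19.6 kcal/mol above the separated molecules, in electronic energy at ωB97M-V/def2-TZVP//B3LYP-D3(BJ)/def2-SVP in the gas phase. The blind forecast of 14.0 kcal/mol for the barrier in electronic energy above the separated molecules at ωB97M-V/def2-TZVP//B3LYP-D3(BJ)/def2-SVP in the gas phase was 5.6 kcal/mol too low.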